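In `CC(C)[C:4]#[N+:8][O-:1]` an isopropyl group sits on C4, and C4 is joined by a triple bond to N8, which carries a formal positive charge and bears O1, the atom with the formal negative charge. In `C[C:9]#[C:5]Br` the triple bond lies between C9 and C5; a methyl group sits on C9 and a bromine atom on C5. Neither molecule contains a ring. The step is drawn as `CC(C)[C:4]#[N+:8][O-:1].C[C:9]#[C:5]Br>>CC(C)[c:4]1[n:8][o:1][c:9](C)[c:5]1Br`. The step drawn here, read from left to right, is a 1,3-dipolar cycloaddition of a nitrile oxide to an alkyne.

Comparing the two sides of the drawing, two bonds form: C4-C5 and O1-C9. The carbon with the isopropyl group thus becomes bonded to the carbon with the bromine atom, and the oxygen to the carbon with the methyl group. C4, N8, O1, C9 and C5 then make up the five-membered ring of the product, and all three substituents remain on its carbons.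

How high is the barrier on the way to this ring? Does one saddle point carry one number, or several? What becomes of that number when the structures stay fixed and the method for the energy changes? And how much energy separates the two ends of the path?

A barrier becomes a definite number once its terms are stated. The setting, unless another is named: electronic energy, ωB97M-V/def2-TZVP//B3LYP-D3(BJ)/def2-SVP, the gas phase, with a barrier measured from the separated molecules. At the saddle point the reacting atoms form a ring of five atoms, and the calculation finds a 14.4 kcal/mol barrier above the separated molecules, in electronic energy at ωB97M-V/def2-TZVP//B3LYP-D3(BJ)/def2-SVP in the gas phase.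

The same saddle point also carries other numbers. Keeping the structures of the saddle point and of the minima on both sides as B3LYP-D3(BJ)/def2-SVP gave them, the barrier in electronic energy above the separated molecules in the gas phase is 10.0 kcal/mol at B3LYP-D3(BJ)/def2-SVP, 15.8 kcal/mol at B3LYP/6-31G(d), 14.0 kcal/mol at M06-2X/6-31G(d), 17.7 kcal/mol at M06-2X/def2-TZVP and 14.4 kcal/mol at ωB97M-V/def2-TZVP. Each alternative can also be set against the level that produced the geometries. For the first comparison, in electronic energy in the gas phase, the change from B3LYP-D3(BJ)/def2-SVP to B3LYP/6-31G(d)//B3LYP-D3(BJ)/def2-SVP raises the barrier, counted from the separated molecules, by 5.8 kcal/mol. For the second, in electronic energy in the gas phase, the change from B3LYP-D3(BJ)/def2-SVP to M06-2X/6-31G(d)//B3LYP-D3(BJ)/def2-SVP raises the barrier, counted from the separated molecules, by 4.0 kcal/mol. For the third, in electronic energy in the gas phase, the change from B3LYP-D3(BJ)/def2-SVP to M06-2X/def2-TZVP//B3LYP-D3(BJ)/def2-SVP raises the barrier, counted from the separated molecules, by 7.7 kcal/mol.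

Where does the step lead? The path has a reaction energy of -78.1 kcal/mol between the minima at the two ends of the path, in electronic energy at B3LYP-D3(BJ)/def2-SVP in the gas phase. The step has a reaction energy of -83.2 kcal/mol between the minima at the two ends of the path, in electronic energy at ωB97M-V/def2-TZVP//B3LYP-D3(BJ)/def2-SVP in the gas phase.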